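`CC[C:1](C)=[N+:2]=[N-:4].COC[C:9]#[CH:8]`

Five atoms carry all the change in this step: C1, N2 and N4 of `CC[C:1](C)=[N+:2]=[N-:4]`, and C8 and C9 of `COC[C:9]#[CH:8]`. At the saddle point these reacting atoms form a ring of five.

What do the drawn structures require? C1-C9 forms and N4-C8 forms. C1 bears an ethyl and a methyl group, C9 bears the methoxymethyl group, and C8 bears a hydrogen atom. In the same step C1-N2 drops to a single bond, and the triple bond between C9 and C8 is drawn as a double bond in `CC[C@@:1]1(C)[N:2]=[N:4][CH:8]=[C:9]1COC`.

Where do the geometries come from? The saddle point and the minima on both sides were optimised at B3LYP-D3(BJ)/def2-SVP in the gas phase. Every other level named below is a single point on those structures. As a convention, unless something else is named, an energy here is an electronic energy at B3LYP-D3(BJ)/def2-SVP in the gas phase, and a barrier is counted from the separated molecules.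

How high is the barrier at the geometry's own level? The optimised structures give a barrier of 8.0 kcal/mol in electronic energy above the separated molecules at B3LYP-D3(BJ)/def2-SVP in the gas phase.

What does a change of level do to that number? To begin with the nearest name, going from B3LYP-D3(BJ)/def2-SVP to B3LYP/6-31G(d)//B3LYP-D3(BJ)/def2-SVP, in electronic energy in the gas phase, raises the barrier, counted from the separated molecules, by 7.0 kcal/mol.

And the two levels that share the next name? For one of them, going from B3LYP-D3(BJ)/def2-SVP to M06-2X/6-311+G(d,p)//B3LYP-D3(BJ)/def2-SVP, in electronic energy in the gas phase, raises the barrier, counted from the separated molecules, by 2.6 kcal/mol. For the other, going from B3LYP-D3(BJ)/def2-SVP to M06-2X/def2-TZVP//B3LYP-D3(BJ)/def2-SVP, in electronic energy in the gas phase, raises the barrier, counted from the separated molecules, by 4.8 kcal/mol.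

What of the remaining pair? With the basis set of the geometry kept, going from B3LYP-D3(BJ)/def2-SVP to ωB97X-D/def2-SVP//B3LYP-D3(BJ)/def2-SVP, in electronic energy in the gas phase, raises the barrier, counted from the separated molecules, by 2.8 kcal/mol. With the other basis set, going from B3LYP-D3(BJ)/def2-SVP to ωB97X-D/def2-TZVP//B3LYP-D3(BJ)/def2-SVP, in electronic energy in the gas phase, raises the barrier, counted from the separated molecules, by 5.0 kcal/mol.

Which barriers stand behind these shifts? In the same order of levels, the single points yield a barrier of 15.0 kcal/mol in electronic energy above the separated molecules at B3LYP/6-31G(d)//B3LYP-D3(BJ)/def2-SVP in the gas phase. Next comes a barrier of 10.6 kcal/mol in electronic energy above the separated molecules at M06-2X/6-311+G(d,p)//B3LYP-D3(BJ)/def2-SVP in the gas phase. Then comes a barrier of 12.8 kcal/mol in electronic energy above the separated molecules at M06-2X/def2-TZVP//B3LYP-D3(BJ)/def2-SVP in the gas phase. The remaining pair opens with a barrier of 10.8 kcal/mol in electronic energy above the separated molecules at ωB97X-D/def2-SVP//B3LYP-D3(BJ)/def2-SVP in the gas phase. It closes with a barrier of 13.0 kcal/mol in electronic energy above the separated molecules at ωB97X-D/def2-TZVP//B3LYP-D3(BJ)/def2-SVP in the gas phase.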